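At the reactant end of the path, before any bond has started to change, the two partners are `[BH3-][NH2+]COC` and `C=Nc1cc(F)cc(F)c1`. Drawn with labels on the reacting atoms, the step is `COC[NH2+:1][BH3-:8].Fc1cc(F)cc([N:2]=[CH2:3])c1>>COC[NH:1][BH2:8].Fc1cc(F)cc([NH:2][CH3:3])c1`. The step drawn here, read from left to right, is a transfer of two hydrogens from an amine borane to an imine.

In the amine borane, N1 carries H1, a second hydrogen and a methoxymethyl group, and it is bonded to B8, which carries H8 and two further hydrogens. N1 has a formal plus charge and B8 a formal minus charge. In the imine, N2 is double-bonded to C3, a methylene end, and N2 also bears a ring of six carbons with two fluorines on it. Reading across the arrow, H1 leaves N1 for N2, and H8 leaves B8 for C3. Two bonds form, H1-N2 and H8-C3. Two bonds break, H1-N1 and B8-H8. C3-N2 drops to a single bond. On the right, N1 and B8 carry no formal charges.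

To follow these atoms along the path, the terms need fixing. What follows is electronic energy at B3LYP-D3(BJ)/def2-SVP in the gas phase, with each barrier counted from the complex of the two partners, wherever nothing else is named. Throughout, the bond orders are of Wiberg's kind, in the IAO basis.

Look at the two hydrogens H1 and H8, and at the distance from each to the atom it leaves and the atom it reaches. 25% into the stretch of the path in which the bonds change, the electronic energy at B3LYP-D3(BJ)/def2-SVP in the gas phase stands at 11.4 kcal/mol above the complex of the two partners; H1-N2 is 1.63 Å long (bond order 0.17), H8-C3 is 1.66 Å long (0.20), H1-N1 is 1.07 Å long (0.71), B8-H8 is 1.26 Å long (0.75).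

Where does the transition state lie? 40% of the stretch of the path in which the bonds change lies before the transition state. Early or late is judged here by the bond orders: on average the four forming and breaking bonds have come 35% of their way at the transition state (early under 40%, late over 60%), which makes it early; the place on the way, in per cent of the stretch, is a second measure.

How high is that point? The calculation gives a 13.5 kcal/mol barrier at B3LYP-D3(BJ)/def2-SVP in the gas phase, in electronic energy, above the complex of the two partners. Beside it stands an 18.5 kcal/mol barrier at ωB97M-V/def2-TZVP//B3LYP-D3(BJ)/def2-SVP in the gas phase, in electronic energy, above the complex of the two partners.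

Do H1-N2 and H1-N1 change together or one after the other? Along the path H1-N2 and H1-N1 change together. Along the path the bonds change in one stage.

How do B8-H8 and H8-C3 compare at the transition state? At the transition state, B8-H8 and H8-C3 are about equally far along.

Now turn to the far side of the transition state. H1 and H8 are the atoms to look at again, with N2 and C3 as their new neighbours. 97% into the stretch of the path in which the bonds change, the electronic energy at B3LYP-D3(BJ)/def2-SVP in the gas phase stands at 19.1 kcal/mol below the complex of the two partners; H1-N2 is 1.01 Å long (bond order 0.87), H8-C3 is 1.11 Å long (0.88), H1-N1 is 2.08 Å long (0.03), B8-H8 is 1.92 Å long (0.06). The point at 97% of that stretch is not the path's end: its energy stands 11.4 kcal/mol above the minimum at the product end of the path. The step has a -30.5 kcal/mol reaction energy at B3LYP-D3(BJ)/def2-SVP in the gas phase, in electronic energy, between the minima at the two ends of the path.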